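Let us take this case from the side of somebody who had only the drawing. What could the forecaster see? The reactant `[H]/N=[C:5](\C)[O:1][C:9](=O)[NH2:7]`, the two products `[H]/N=[C:5](/C)[NH2:7]` and `O=[C:9]=[O:1]`, and the list of bonds that change. What could it not see? Any number from the calculation.

Read the drawing yourself for a moment. O1 sits between C5 and C9, and N7 is the amino nitrogen on C9. In the products N7 is bonded to C5, and O1 belongs to carbon dioxide. So C5-N7 forms, C5-O1 breaks and C9-N7 breaks. The reacting atoms C5, O1, C9 and N7 make a ring of four atoms at the saddle point.

How did the forecast run? The forecaster reasoned that the four atoms are held close to one another and that no good charge-separated intermediate would be available. It expected the amino nitrogen to attack C5 readily. The forecaster thought that C9-N7 should weaken as C9 goes over into linear carbon dioxide. The forecaster judged that C5-O1 would be held by conjugation with the imine, and it expected both breaking bonds to be stretched at the saddle point. For the barrier, the forecaster argued that a four-membered arrangement should cost the reactant part of two conjugated arrangements, but it thought that the polar character of the nitrogen attack would ease the climb. To the forecaster, the saddle point should be neither reactant-like nor product-like.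

Now the geometry. The calculation gives C5-N7 at 1.85 Å and C5-O1 at 1.80 Å and C9-N7 at 1.51 Å at the transition state. How much bonding is left in each? A word on terms: by bond order is meant the Wiberg bond order in the IAO basis, by charge the IAO charge, at B3LYP-D3(BJ)/def2-SVP on the data set's geometries. The calculation gives C5-N7 with a bond order of 0.49 at the transition state, C5-O1 with a bond order of 0.45 and C9-N7 with a bond order of 0.83. On the two breaking bonds: at the transition state, C9-N7 is less advanced than C5-O1. On how far each has come: C5-O1 has made 57% of its change in bond order at the transition state, and C9-N7 has made 33% of its change in bond order. For the forming bond, C5-N7 has made 42% of its change in bond order. Over the whole set, the three forming and breaking bonds have made 44% of their change in bond order on average.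

How high is the saddle point? You need the convention before any energy: energies are given in electronic energy at B3LYP-D3/TZVP in the gas phase, unless something else is named, and a barrier is counted from the reactant as the data set optimised it on its own. The energies are the RGD1 data set's own, at B3LYP-D3/TZVP; the set assigned the saddle point to this reaction with a trained classifier and reports no path followed from it at a DFT level; bond orders and charges are ours, at B3LYP-D3(BJ)/def2-SVP on the data set's geometries. The calculation gives a 49.0 kcal/mol barrier in electronic energy at B3LYP-D3/TZVP in the gas phase (above the reactant as the data set optimised it on its own). For the two sides it gives a reaction energy of -10.0 kcal/mol in electronic energy at B3LYP-D3/TZVP in the gas phase (between the molecules of the two sides, each as the data set optimised it on its own). And the way back? There the calculation gives a reverse barrier of 59.0 kcal/mol in electronic energy at B3LYP-D3/TZVP in the gas phase (above the separate products, each as the data set optimised it on its own).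

That leaves the verdicts, guess by guess. On the height of the climb: the blind forecast of 36.0 kcal/mol for the barrier in electronic energy at B3LYP-D3/TZVP in the gas phase (above the reactant as the data set optimised it on its own) came out 13.0 kcal/mol too low. On the carbon-oxygen bond: the blind forecast of 1.92 Å for C5-O1 at the transition state came out 0.12 Å too long, which counts as a hit. On the carbon-nitrogen bond of the carbamate: the forecast of 1.60 Å for C9-N7 came out 0.09 Å too long, which counts as a hit. On where the saddle point stands between the two sides: the blind forecast that the transition state would be central holds: this is a central transition state.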